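`Cl[C:3]#[N+:9][O-:6].CC(C)(C)[C:1]#[CH:4]>>CC(C)(C)[c:1]1[o:6][n:9][c:3](Cl)[cH:4]1`

`[CH:3]#[N+:9][O-:6].CC(C)(C)[C:1]#[CH:4]>>CC(C)(C)[c:1]1[o:6][n:9][cH:3][cH:4]1`

One class holds both reactions shown: taken from left to right as drawn, either one is a 1,3-dipolar cycloaddition of a nitrile oxide to an alkyne.

Both members take the same alkyne on the left-hand side: a terminal triple bond C4-C1, with a tert-butyl group on C1 and a hydrogen atom on C4. Its partner in each member is a nitrile oxide, an open chain in which C3 is triple-bonded to N9 and N9 is singly bonded to O6, with a formal positive charge on N9 and a formal negative charge on O6. The right-hand side of each member is a single neutral molecule, a ring of five atoms running C1, O6, N9, C3, C4 and back to C1. The right-hand side has two bonds that the left-hand side has not: C3-C4 and O6-C1. C3-N9 and C4-C1, drawn triple on the left-hand side, are ring bonds on the right-hand side and no longer triple, and the two formal charges are gone. The one group that is changed stands on C3: a chlorine atom in the chloro member, a hydrogen atom in the hydrogen member. On the left-hand side it sits on C3, an atom of the C3-N9 triple bond; on the right-hand side it sits on the same atom, which now carries the new bond C3-C4.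

Neither the kind of energy nor the level changes: each number is an electronic reaction energy at B3LYP-D3(BJ)/def2-SVP; the four numbers rest on the structures optimised in the gas phase; lower means more negative or less positive, and a lower member is named only where the two differ by more than 1.0 kcal/mol; right-hand side less left-hand side, taken between the separate, relaxed molecules of the two sides: that is either member's reaction energy.

In the gas phase the chloro member shows a reaction energy of -93.5 kcal/mol, the hydrogen member one of -84.1 kcal/mol: the chloro member is lower in reaction energy by 9.4 kcal/mol.

Taken in a conductor-like polarizable continuum model of toluene, the reaction energy is -92.7 kcal/mol in the chloro member's case and -83.0 kcal/mol in the hydrogen member's: the chloro member is lower in reaction energy by 9.7 kcal/mol.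

The hydrogen member's reaction energy less the chloro member's equals the energy of an exchange on paper, in which the hydrogen member's reaction runs forwards and the chloro member's backwards.

The shifts from the gas phase to the conductor-like model of toluene are +0.8 kcal/mol (the chloro member) and +1.1 kcal/mol (the hydrogen member): the difference goes from +9.4 kcal/mol to +9.7 kcal/mol, a change of 0.3 kcal/mol.

In this class, where 245 pairs of 172 reactions are counted, the median sizes are 1.2 kcal/mol for the shift of a reaction energy and 0.2 kcal/mol for the change of a difference; in eight pairs out of ten the change stays at 0.4 kcal/mol or less; a lower member can be named in the gas phase in 156 pairs: in the conductor-like model of toluene the same member is lower in 147, the other in none, and the call is too close in 9; this pair is one of the pairs counted for the class.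

In the case of one more pair from this class, estimate the difference in the conductor-like model of toluene by the one in the gas phase; eight times out of ten the two lie within 0.4 kcal/mol; the ranking is kept in 147 of 156 ranked pairs; one reaction energy alone shifts by 1.2 kcal/mol in the median, at least double the 0.2 kcal/mol of a difference; the 0.4 kcal/mol reflects how the differences scatter, not how accurate the continuum model is.

The rule, applied to this pair, misses by 0.3 kcal/mol, within the 0.4 kcal/mol allowed; the ranking is the same both times: the chloro member lies lower in the gas phase and in the conductor-like model of toluene.

How often such an estimate holds was counted on some computed cases of the class; for further cases it may hold less often.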